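In `Clc1ccc([CH:4]=[N+:2]=[N-:5])cc1` the carbon C4 carries one hydrogen and a chlorophenyl ring, with the chlorine para to C4, and it is bonded to N2, which is bonded in turn to the end nitrogen N5. N2 bears the formal positive charge and N5 the negative one. In `COCC[C:7]#[CH:3]` the triple bond joins C3, which carries a hydrogen, to C7, which carries a two-carbon chain ending in a methoxy group.

What does the step do to these atoms? The reaction as drawn is `Clc1ccc([CH:4]=[N+:2]=[N-:5])cc1.COCC[C:7]#[CH:3]>>COCC[C:7]1=[CH:3][N:5]=[N:2][C@H:4]1c1ccc(Cl)cc1`. As drawn, from left to right, this step is a 1,3-dipolar cycloaddition of a diazo compound to an alkyne. Two bonds form, C4-C7 and N5-C3, and they close a ring of five atoms that holds C4, C7, C3, N5 and N2.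

How hard should that be? The forecaster reasoned that conjugation with the aryl ring would steady the dipole and blunt its reactivity. It reasoned that the chlorine would pull out a little density and modestly lower the dipole's highest occupied orbital. The alkyne was expected to be an essentially unactivated, moderately poor partner, with the ether oxygen too far away to do much. The forecaster argued that joining the aryl-bearing C4 to the substituted C7 would push the barrier up somewhat.

How much energy should the step release? The forecaster pictured two pi bonds traded for two new single bonds and a ring, which it judged strongly favourable. It reasoned that the loss of the aryl conjugation would take back a portion of that gain. A ring that keeps its hydrogen on C4 was expected to give back some of it too.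

What does the calculation say about the climb? The level is ωB97M-V/def2-TZVP//B3LYP-D3(BJ)/def2-SVP in the gas phase, the energies are given in electronic energy and a barrier is counted from the separated molecules, unless something else is named. The saddle point of the step has a barrier that comes to 16.0 kcal/mol in electronic energy above the separated molecules at ωB97M-V/def2-TZVP//B3LYP-D3(BJ)/def2-SVP in the gas phase. The blind forecast of 15.0 kcal/mol for the barrier in electronic energy above the separated molecules at ωB97M-V/def2-TZVP//B3LYP-D3(BJ)/def2-SVP in the gas phase came out 1.0 kcal/mol too low, which counts as a hit.

What do other methods make of the same structures? One set of structures, the saddle point and the minima on both sides as optimised at B3LYP-D3(BJ)/def2-SVP, gives a barrier in electronic energy above the separated molecules in the gas phase of 11.8 kcal/mol at B3LYP-D3(BJ)/def2-SVP, 15.4 kcal/mol at M06-2X/6-311+G(d,p), 14.3 kcal/mol at PBE0-D3(BJ)/def2-TZVP, 14.8 kcal/mol at ωB97X-D/def2-SVP and 16.0 kcal/mol at ωB97M-V/def2-TZVP. Each of the others can also be set against the level that built the geometries. In electronic energy in the gas phase, the change from B3LYP-D3(BJ)/def2-SVP to M06-2X/6-311+G(d,p)//B3LYP-D3(BJ)/def2-SVP raises the barrier, counted from the separated molecules, by 3.6 kcal/mol; in electronic energy in the gas phase, the change from B3LYP-D3(BJ)/def2-SVP to PBE0-D3(BJ)/def2-TZVP//B3LYP-D3(BJ)/def2-SVP raises the barrier, counted from the separated molecules, by 2.5 kcal/mol. Likewise, in electronic energy in the gas phase, the change from B3LYP-D3(BJ)/def2-SVP to ωB97X-D/def2-SVP//B3LYP-D3(BJ)/def2-SVP raises the barrier, counted from the separated molecules, by 3.0 kcal/mol.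

What happens when a continuum solvent enters the energy? The first solvent comes in two models: at B3LYP-D3(BJ)/def2-SVP, in electronic energy, a conductor-like polarizable continuum model of acetonitrile in place of the gas phase raises the barrier, counted from the separated molecules, by 1.9 kcal/mol; at B3LYP-D3(BJ)/def2-SVP, in electronic energy, the SMD (solvation model based on density) continuum model of acetonitrile in place of the gas phase raises the barrier, counted from the separated molecules, by 2.1 kcal/mol. The second solvent comes in two models as well: at B3LYP-D3(BJ)/def2-SVP, in electronic energy, a conductor-like polarizable continuum model of toluene in place of the gas phase raises the barrier, counted from the separated molecules, by 1.1 kcal/mol; at B3LYP-D3(BJ)/def2-SVP, in electronic energy, the SMD (solvation model based on density) continuum model of toluene in place of the gas phase raises the barrier, counted from the separated molecules, by 1.7 kcal/mol.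

Where does the step lead? The path ends with a reaction energy of -45.4 kcal/mol in electronic energy between the minima at the two ends of the path at ωB97M-V/def2-TZVP//B3LYP-D3(BJ)/def2-SVP in the gas phase. The geometry's own method gives a reaction energy of -39.6 kcal/mol in electronic energy between the minima at the two ends of the path at B3LYP-D3(BJ)/def2-SVP in the gas phase. The reaction also shows a reaction energy of -54.6 kcal/mol in electronic energy between the separate, relaxed molecules of the two sides at ωB97M-V/def2-TZVP//B3LYP-D3(BJ)/def2-SVP in the gas phase. The blind forecast of -42.0 kcal/mol for the reaction energy in electronic energy between the separate, relaxed molecules of the two sides at ωB97M-V/def2-TZVP//B3LYP-D3(BJ)/def2-SVP in the gas phase came out 12.6 kcal/mol too high.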